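The question is how high the barrier of the step `COC/[CH:2]=[CH:8]/[CH:4]=[CH2:7].CC(=O)OC[CH:5]=[O:3]>>COC[C@@H:2]1[CH:8]=[CH:4][CH2:7][O:3][C@H:5]1COC(C)=O` lies and what its transition state looks like.

A forecaster had the structures, the bonds that change, the level and the medium before it, and it had no number of the calculation. The step drawn here, read from left to right, is a hetero-Diels-Alder reaction of a diene with a heterodienophile. Partner A is `[CH2:7]=[CH:4]/[CH:8]=[CH:2]/COC`, which bears C2, C4, C7 and C8, and partner B is `CC(=O)OC[CH:5]=[O:3]`, which bears O3 and C5. Partner A carries a methoxymethyl group on C2, and partner B carries an acetoxymethyl group on C5. C2-C5 and C7-O3 form, C8-C4 rises to a double bond, and C2-C8, C4-C7 and C5-O3 each drop to a single bond. The ring drawn in the product holds six atoms: C2, C8, C4, C7, O3 and C5.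

The forecaster reasoned that the methoxymethyl group would make partner A modestly electron rich. It reasoned that the acetoxymethyl group would make the carbonyl carbon C5 somewhat more electrophilic. The forecaster concluded that the strongest contact at the transition state would join C2 to C5. C2-C5 should therefore be markedly more developed than C7-O3, and C7-O3 should form later as the ring closes. The forecaster expected C2-C5 to be clearly the shorter of the two bonds. The forecaster reasoned that an uncatalysed addition to such a carbonyl group would be slow, and that the mild substituents should do little to bring its barrier down. The forecaster concluded that the transition state would be central, with one bond advanced and the other lagging.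

Now the calculation. Here the level is ωB97M-V/def2-TZVP//B3LYP-D3(BJ)/def2-SVP in the gas phase, energies are told in electronic energy and a barrier is measured from the separated molecules, save where something else is named. This step's numbers are for its exo transition state, which lies above the endo one. For the height of the climb, on the geometries optimised at B3LYP-D3(BJ)/def2-SVP, the saddle point's and those of the minima on both sides, the barrier in electronic energy above the separated molecules in the gas phase comes to 19.6 kcal/mol at B3LYP-D3(BJ)/def2-SVP, 28.0 kcal/mol at B3LYP/6-31G(d), 26.1 kcal/mol at M06-2X/def2-TZVP, 21.8 kcal/mol at PBE0-D3(BJ)/def2-TZVP and 25.9 kcal/mol at ωB97M-V/def2-TZVP. The blind forecast of 28.0 kcal/mol for the barrier in electronic energy above the separated molecules at ωB97M-V/def2-TZVP//B3LYP-D3(BJ)/def2-SVP in the gas phase turned out 2.1 kcal/mol too high. Distortion and interaction come next: the 28.6 kcal/mol of electronic energy to distort partner A, the 16.0 kcal/mol of electronic energy to distort partner B and the electronic interaction energy of -25.0 kcal/mol between them add up to the barrier of 19.6 kcal/mol in electronic energy above the separated molecules at B3LYP-D3(BJ)/def2-SVP in the gas phase. The step as a whole has a -29.1 kcal/mol reaction energy between the separate, relaxed molecules of the two sides, in electronic energy at ωB97M-V/def2-TZVP//B3LYP-D3(BJ)/def2-SVP in the gas phase.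

What of the path between the two ends? The path has a single stage, and along the path C2-C5 and C7-O3 change together. The optimised saddle point has C2-C5 at 2.09 Å at the transition state. The forecast of 2.10 Å for C2-C5 turned out 0.01 Å too long, which counts as a hit. For the new bond to oxygen, the same structure has C7-O3 at 2.00 Å. The forecast of 2.30 Å for C7-O3 turned out 0.30 Å too long. The guess that C2-C5 would be clearly the shorter bond does not hold: C7-O3 is the shorter.

How far have the new bonds come? By bond order is meant the Wiberg bond order in the IAO basis, by charge the IAO charge, at B3LYP-D3(BJ)/def2-SVP. The saddle point carries a C2-C5 bond order of 0.44 at the transition state and a C7-O3 bond order of 0.37. C2-C5 has covered 45% of the way to its product bond order, and C7-O3 has covered 38% of the way to its product bond order. The two forming bonds have made 41% of their change in bond order on average. The step has a synchronicity of 0.91 at the transition state. Turning to the position of the transition state on the path, the blind forecast that the transition state would be central holds: the saddle point is central.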